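At the reactant end of the path the two molecules are as drawn on the left of the scheme: `[BH3-:6][NH3+:9].Fc1cc(F)cc(C[CH:5]=[O:8])c1>>[BH2:6][NH2:9].Fc1cc(F)cc(C[CH2:5][OH:8])c1`. As drawn, from left to right, this step is a transfer of two hydrogens from an amine borane to a carbonyl group.

The first molecule, `[BH3-:6][NH3+:9]`, carries a formal negative charge on B6 and a formal positive charge on N9. Each of these two atoms bears three hydrogens, among them H6 on B6 and H9 on N9. The second molecule, `[O:8]=[CH:5]Cc1cc(F)cc(F)c1`, has its carbonyl group at C5 and O8; C5 bears one hydrogen and is joined through a methylene group to a six-membered ring with two fluorine atoms. None of the ring's bonds is among those that change.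

The right of the scheme shows what has to happen. H6 leaves B6 and ends on C5, and H9 leaves N9 and ends on O8. Two bonds form, H6-C5 and H9-O8, and two break, B6-H6 and H9-N9, while C5-O8 drops to a single bond. The formal charges on B6 and N9 are gone in `BN`, and the carbonyl group has become the alcohol of `OCCc1cc(F)cc(F)c1`.

Three things are open. Where on the stretch of the path in which these bonds change does the transition state lie? How high is it? And do the bonds change together or one after the other?

Energies and bond orders carry the answers, and their terms need fixing. What follows is electronic energy at B3LYP-D3(BJ)/def2-SVP in the gas phase wherever nothing else is named, with each barrier counted from the complex of the two partners. By bond order is meant the Wiberg bond order in the IAO basis.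

The molecule can be followed through the four bonds H9-O8, H6-C5, H9-N9 and B6-H6, by length and by bond order. In the calculation, 4% into the stretch of the path in which the bonds change, the electronic energy at B3LYP-D3(BJ)/def2-SVP in the gas phase stands at 2.9 kcal/mol above the complex of the two partners; H9-O8 is 1.75 Å long (bond order 0.08), H6-C5 is 2.00 Å long (0.07), H9-N9 is 1.04 Å long (0.82), B6-H6 is 1.23 Å long (0.88).

Attention moves next to the two hydrogens in transit. Where does the transition state lie? The transition state comes at 44% of the stretch of the path in which the bonds change, and judged by how far the bond changes have come, the transition state is early. How are H6 and H9 shared between their old and new neighbours at that saddle point? On the computed path, 44% into the stretch of the path in which the bonds change, the electronic energy at B3LYP-D3(BJ)/def2-SVP in the gas phase stands at 8.4 kcal/mol above the complex of the two partners; H9-O8 is 1.38 Å long (bond order 0.28), H6-C5 is 1.38 Å long (0.43), H9-N9 is 1.14 Å long (0.61), B6-H6 is 1.37 Å long (0.51). The climb to this saddle point comes out as an 8.4 kcal/mol barrier in electronic energy above the complex of the two partners at B3LYP-D3(BJ)/def2-SVP in the gas phase. Beside it the calculation places a 12.7 kcal/mol barrier in electronic energy above the complex of the two partners at ωB97M-V/def2-TZVP//B3LYP-D3(BJ)/def2-SVP in the gas phase.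

How do the bonds at each hydrogen compare at that saddle point? B6-H6 and H6-C5 are about equally far along at the transition state, and at the transition state, H9-O8 and H9-N9 are about equally far along. Across the two hydrogens, at the transition state, H6-C5 is further along than H9-N9.

And along the whole stretch, do the bonds change together or one after the other? Along the path the bonds change in one stage, and along the path H9-O8 and H9-N9 change together. For H9, H9-O8 is half changed at 51% of the stretch of the path in which the bonds change, and H9-N9 is half changed at 52% of that stretch. For H6, H6-C5 is half changed at 46% of that stretch, and B6-H6 is half changed at 45% of that stretch.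

What remains to look at is how the four bonds stand beyond the saddle point. The calculation finds that 97% into the stretch of the path in which the bonds change, the electronic energy at B3LYP-D3(BJ)/def2-SVP in the gas phase stands at 13.0 kcal/mol below the complex of the two partners; H9-O8 is 0.97 Å long (bond order 0.79), H6-C5 is 1.11 Å long (0.88), H9-N9 is 1.84 Å long (0.09), B6-H6 is 1.94 Å long (0.06). At 97% of that stretch the path is not yet at its end: the energy there lies 6.1 kcal/mol above the minimum at the product end of the path. The calculation gives a reaction energy of -19.1 kcal/mol in electronic energy between the minima at the two ends of the path at B3LYP-D3(BJ)/def2-SVP in the gas phase.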